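Can you walk me through how these two molecules join, starting from the drawing?

Of course, and the drawing is the place to begin: `COC(=O)[CH-:8][N+:1](=O)[O-].C[C:9](=[CH2:5])[N+:4](=O)[O-]>>COC(=O)[C@@H:8]([N+:1](=O)[O-])[CH2:5][C:9](C)=[N+:4]([O-])[O-]`. Take the left molecule. C8 carries a formal negative charge and one hydrogen, and it stands between two groups: a nitro group, whose nitrogen is N1, and a methyl ester group. Now the right molecule. C5 is a methylene end, joined by a double bond to C9. C9 carries a methyl group and a second nitro group, whose nitrogen is N4.

Across the arrow, the ester group and the nitro group on N1 are still attached to C8, and the methyl group is still on C9. C5 is now a methylene group between C8 and C9. The group on C9 looks different: N4 is drawn with a double bond to C9 and with two negatively charged oxygens. Read bond by bond, C8-C5 forms, C5-C9 drops to a single bond, and C9-N4 rises to a double bond. Each side of the arrow has a single negative charge overall.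

The step drawn here, read from left to right, is a conjugate addition to a nitroalkene.

What stays open is the path itself, and we take it in order. Two conventions come with what we meet along it. Barriers are counted from the complex of the two partners; the geometries were optimised in that medium too; unless something else is named they are given in electronic energy, in a conductor-like polarizable continuum model of dimethyl sulfoxide, at B3LYP-D3(BJ)/ma-def2-SVP (with p functions on hydrogen). Also, the bond orders are of Wiberg's kind, in the IAO basis.

Along the path the bonds change in one stage. Keep your eye on C8 and C5, the two atoms that become bonded: at 3% of the stretch of the path in which the bonds change the electronic energy at B3LYP-D3(BJ)/ma-def2-SVP (with p functions on hydrogen) in a conductor-like polarizable continuum model of dimethyl sulfoxide is 1.7 kcal/mol above the complex of the two partners, with C8-C5 at 2.64 Å (bond order 0.07).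

Where does the transition state lie? The transition state comes at 52% of the stretch of the path in which the bonds change. Judged by how far the bond changes have come, the transition state is early.

And the new bond C8-C5, at what place on the stretch is it halfway through its change? C8-C5 reaches half of its change at 60% of the stretch of the path in which the bonds change.

How high is the barrier? The computed path has a barrier in electronic energy above the complex of the two partners at B3LYP-D3(BJ)/ma-def2-SVP (with p functions on hydrogen) in a conductor-like polarizable continuum model of dimethyl sulfoxide that comes to 5.4 kcal/mol. Beside it stands a barrier in electronic energy above the complex of the two partners at ωB97M-V/def2-TZVP//B3LYP-D3(BJ)/ma-def2-SVP (with p functions on hydrogen) in a conductor-like polarizable continuum model of dimethyl sulfoxide that comes to 10.3 kcal/mol.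

Return to C8 and C5 at the saddle point: at 52% of the stretch of the path in which the bonds change the electronic energy at B3LYP-D3(BJ)/ma-def2-SVP (with p functions on hydrogen) in a conductor-like polarizable continuum model of dimethyl sulfoxide is 5.4 kcal/mol above the complex of the two partners, with C8-C5 at 2.13 Å (bond order 0.39).

At 52% of that stretch the path is not yet at its end: the energy there lies 13.4 kcal/mol above the minimum at the product end of the path. The calculation gives a reaction energy of -8.0 kcal/mol in electronic energy between the minima at the two ends of the path at B3LYP-D3(BJ)/ma-def2-SVP (with p functions on hydrogen) in a conductor-like polarizable continuum model of dimethyl sulfoxide.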